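At the reactant end of the path, before any bond has started to change, the molecule is `C/[CH:1]=[CH:9]/[CH2:4][SiH2:3]c1cccc(Cl)c1`. Read along its chain, it starts with a methyl group on C1. C1 is joined by a double bond to C9, and that double bond is drawn trans. C9 carries the methylene carbon C4, and C4 carries the silicon atom Si3. Si3 bears two hydrogens and a phenyl ring, and the ring has a chlorine meta to the carbon attached to silicon.

What stands at the other end of the path? The product is `C[C@@H:1]([CH:9]=[CH2:4])[SiH2:3]c1cccc(Cl)c1`. The step drawn here, read from left to right, is a 1,3-silyl shift of an allylsilane.

Which bonds change between these two structures? Silicon has changed its carbon partner. The new bond Si3-C1 forms, and Si3-C4 breaks. Between the three carbons the double bond has changed its place: C4-C9 rises to a double bond, and C9-C1 drops to a single bond. These four changes involve four atoms, namely Si3, C1, C9 and C4. Each of the two structures has the same atoms, and no hydrogen changes its position, so the product is an isomer of the reactant.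

What does each reacting atom carry in the product? C1 now holds four different substituents: the methyl group, one hydrogen, Si3 and C9. It is drawn with a defined configuration. C9 keeps its one hydrogen. C4 keeps its two hydrogens and now stands as the terminal methylene of a vinyl group, so the vinyl group hangs on C1.

What stays untouched at silicon? Si3 keeps both of its hydrogens and its chlorophenyl group in the step as drawn. The chlorine stays on its ring carbon, away from the reacting atoms, and the phenyl ring is attached directly to Si3. The methyl group stays on C1, so the carbon that receives silicon is the one bearing a methyl group, while the carbon that gives silicon up bears two hydrogens.

How far a bond has come means the share that it has made of its change in Wiberg bond order between the path's two ends; energies are electronic, at B3LYP-D3(BJ)/def2-SVP, in the gas phase, counted from the minimum at the reactant end of the path. 48.0 kcal/mol up to the saddle point, +3.3 kcal/mol from end to end of the path. The saddle point has Si3-C1 at 2.29 Å (bond order 0.29) and Si3-C4 at 2.33 Å (bond order 0.27). On the mean the two forming and breaking bonds have come 52% of their way at the saddle point; the 45 steps of its class computed alike show a median of 52%, eight of ten between 50% and 54%: this step lies inside that span. Cut in two at their median reaction energy, +4.2 kcal/mol, these steps part so: the less uphill half has its saddle points at a median of 51%, the other half at 53%: in this class the bonds have come less far at the saddle points of the less uphill steps; this step is of the less uphill half. From class to class: of the 116 classes computed alike, the third whose median reaction energies are the most downhill (-107.7 kcal/mol to -31.9 kcal/mol) has its classes' saddle points at a median of 27%, the middle third 40%, the third at the uphill end (-6.0 kcal/mol to +37.8 kcal/mol) 51%; this step's class, at +4.2 kcal/mol, is of the last third; for related steps textbooks know this direction, the more downhill the earlier the saddle point, as the Hammond postulate. Over the steps of this step's class the bond in Si3-C1's place is the further along at the saddle point in 0 of every 100, the one in Si3-C4's place in 100; in 0 the two are level or no call can be made; in this step Si3-C4 is the further along. In this step's class the bonds have come within 2 points of the class's median in eight of ten or more of the steps: so much to allow for on a next step of the class; less far the less uphill that next step is.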